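Which bonds have to be made and which broken in `CC(C)[n:1]1[n:5][n:3][c:6](C(F)(F)F)[n:7]1>>CC(C)[N-:1][N+:7]#[C:6]C(F)(F)F.[N:5]#[N:3]`?

The bonds to break are C6-N3 and N1-N5. Every bond in the products already joins the same pair of atoms in the reactant. As drawn, from left to right, this step is a loss of dinitrogen from a 2,5-disubstituted tetrazole to a nitrile imine.

Start with the reactant, `CC(C)[n:1]1[n:5][n:3][c:6](C(F)(F)F)[n:7]1`. It is a neutral five-membered ring of four nitrogen atoms and one carbon atom, and it bears no formal charge. Read round the ring by its labels: N1 is bonded to N5 and N7, N5 to N3, N3 to C6, and C6 to N7. The two substituents stand on N1 and C6: N1 carries an isopropyl group, joined through the central carbon of that group, and C6 carries a trifluoromethyl group. N3, N5 and N7 carry no substituent. N7 stands between the two substituted ring atoms, bonded to both N1 and C6, while N5 and N3 form the neighbouring pair on the other side of the ring.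

Cutting C6-N3 and N1-N5 takes that pair out of the ring as one unit, still bonded to each other, and what remains is the open chain N1, N7, C6 with a substituent at each end. N5 and N3 make up dinitrogen, `[N:5]#[N:3]`, with N5-N3 drawn as a triple bond. In the other product, `CC(C)[N-:1][N+:7]#[C:6]C(F)(F)F`, C6-N7 is drawn as a triple bond, C6 still bears the trifluoromethyl group, N7 carries a formal plus charge, and N1, with its isopropyl group, carries a formal minus charge.

Barriers from the minimum at the reactant end of the path, in electronic energy, in the gas phase, on geometries optimised at B3LYP-D3(BJ)/def2-SVP. At B3LYP-D3(BJ)/def2-SVP this step's barrier is 45.7 kcal/mol, at ωB97M-V/def2-TZVP 53.3 kcal/mol: a move by +7.6 kcal/mol. Over 55 steps of the class, computed alike, that change has a median of +7.6 kcal/mol; its middle eight tenths run from +7.3 kcal/mol to +7.9 kcal/mol: this step lies inside that span. Add the class's median to a barrier at B3LYP-D3(BJ)/def2-SVP: in eight of ten or more of these steps the sum lay within 0.3 kcal/mol of the barrier at ωB97M-V/def2-TZVP; on a next step of the class allow for as much. For this step too the sum came within the allowance: 53.3 kcal/mol, 0.0 kcal/mol from its barrier at ωB97M-V/def2-TZVP; taken as it is, the barrier at B3LYP-D3(BJ)/def2-SVP misses that at ωB97M-V/def2-TZVP by 7.6 kcal/mol; this step is one of the 55 steps counted.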